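Look at the reaction as drawn: `Fc1ccc(/[CH:4]=[CH:7]/[CH:2]=[CH2:1])cc1.FC(F)[CH:5]=[O:3]>>Fc1ccc([C@H:4]2[CH:7]=[CH:2][CH2:1][C@@H:5](C(F)F)[O:3]2)cc1`. What sits on the reacting atoms? C4 carries a fluorophenyl ring, with the fluorine para to the chain, and C1 is a methylene end. C2 and C7 are the inner carbons of the diene. On the aldehyde, C5 carries the difluoromethyl group and one hydrogen, and O3 is its oxygen. Which bonds must change? C1-C5 forms and C4-O3 forms, closing a six-membered ring in the product. C5-O3 drops to a single bond, C1-C2 and C7-C4 drop to single bonds, and C2-C7 rises to a double bond.

As drawn, from left to right, this step is a hetero-Diels-Alder reaction of a diene with a heterodienophile.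

The saddle point here is endo, with the difluoromethyl group as the reference, and its reacting atoms form a ring of six atoms.

So how high is this step? And when somebody quotes "the barrier", which number do they mean? Both questions stay open until you fix what is being counted. Let us fix the terms: the level is ωB97M-V/def2-TZVP//B3LYP-D3(BJ)/def2-SVP in the gas phase, the energies are given in electronic energy and a barrier is counted from the separated molecules, unless something else is named. The calculation gives a 16.1 kcal/mol barrier at ωB97M-V/def2-TZVP//B3LYP-D3(BJ)/def2-SVP in the gas phase, in electronic energy, above the separated molecules.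

What does electronic energy leave out? Zero-point energy is the vibrational energy a molecule keeps even in its lowest vibrational state. Include it and you reach an 18.2 kcal/mol barrier at ωB97M-V/def2-TZVP//B3LYP-D3(BJ)/def2-SVP in the gas phase, in electronic energy with zero-point energy, above the separated molecules. Go on to enthalpy, and the same saddle point stands at a 17.2 kcal/mol barrier at ωB97M-V/def2-TZVP//B3LYP-D3(BJ)/def2-SVP in the gas phase, in enthalpy, above the separated molecules. Turn to free energy, and you have a 31.7 kcal/mol barrier at ωB97M-V/def2-TZVP//B3LYP-D3(BJ)/def2-SVP in the gas phase, in free energy (harmonic, 1 atm), above the separated molecules. What about the low modes? Their treatment brings you to a 32.6 kcal/mol barrier at ωB97M-V/def2-TZVP//B3LYP-D3(BJ)/def2-SVP in the gas phase, in free energy (low modes after Grimme, 1 atm), above the separated molecules. And the standard state? Change it, and you read a 29.8 kcal/mol barrier at ωB97M-V/def2-TZVP//B3LYP-D3(BJ)/def2-SVP in the gas phase, in free energy (harmonic, 1 M), above the separated molecules. With the low modes treated as well, the same saddle point stands at a 30.7 kcal/mol barrier at ωB97M-V/def2-TZVP//B3LYP-D3(BJ)/def2-SVP in the gas phase, in free energy (low modes after Grimme, 1 M), above the separated molecules.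

Where does the step lead? The step has a reaction energy of -29.1 kcal/mol at ωB97M-V/def2-TZVP//B3LYP-D3(BJ)/def2-SVP in the gas phase, in electronic energy, between the minima at the two ends of the path. It also has a reaction energy of -25.4 kcal/mol at B3LYP-D3(BJ)/def2-SVP in the gas phase, in electronic energy, between the minima at the two ends of the path.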